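The ring of atoms in which the bonds change is built from three atoms of one molecule and two of the other: `Br[C:1]#[N+:9][O-:4].CC(=O)O[CH:5]=[C:2](C)C>>CC(=O)O[C@H:5]1[C:1](Br)=[N:9][O:4][C:2]1(C)C`. The step drawn here, read from left to right, is a 1,3-dipolar cycloaddition of a nitrile oxide to an alkene. The three-atom component, `[O-:4][N+:9]#[C:1]Br`, is an open chain of C1, N9 and O4: C1 carries the bromine and is triply bonded to N9, N9 bears a formal positive charge, and O4 bears a formal negative charge. The two-atom component, `CC(=O)O[CH:5]=[C:2](C)C`, is the acetate ester of an enol, with a double bond between C5 and C2. C5 carries the ester oxygen and one hydrogen, and C2 carries two methyl groups. Two bonds form: C1-C5 joins the carbon end of the chain to the carbon bearing the ester oxygen, and O4-C2 joins the oxygen end of the chain to the carbon bearing the methyl groups. C5-C2 drops to a single bond. C1-N9 drops to a double bond, the one multiple bond in the new ring. The product, `CC(=O)O[C@H:5]1[C:1](Br)=[N:9][O:4][C:2]1(C)C`, is a single molecule with a five-membered ring of one oxygen, one nitrogen and three carbons, and it carries no formal charges. In the product, O4 and the acetoxy group stand on neighbouring ring carbons, C2 and C5, and C5 is drawn as a stereocentre. Throughout this class two molecules become one; a single level serves throughout, B3LYP-D3(BJ)/def2-SVP in the gas phase, for geometries and harmonic frequencies too; a reaction energy here is the product side's energy less the reactant side's, taken between the separate, relaxed molecules of the two sides; free energies are for ideal gases at 298.15 K, each species at 1 atm. In electronic energy the reaction energy is -51.2 kcal/mol, in free energy -33.6 kcal/mol: this step's correction comes to +17.6 kcal/mol. By itself the entropy term is +15.5 kcal/mol: of two molecules' translation and rotation only one molecule's is left in the product; the rest of the correction, +2.1 kcal/mol, is zero-point energy and thermal enthalpy. Class aside, over 22,021 computed steps in which two molecules become one, none larger than 28 non-hydrogen atoms, the middle one of the corrections is +18.1 kcal/mol; four in five stay between +16.1 kcal/mol and +19.7 kcal/mol; without a class to go by, the estimate is the electronic reaction energy plus 18.1 kcal/mol, give or take 2.0 kcal/mol. That count is mostly of cycloadditions, though, and a whole class of any kind can lie outside its margin, often at about 15 kcal/mol. Within the class, over 1,539 counted steps, the correction has its median at +17.3 kcal/mol; +15.4 kcal/mol to +18.5 kcal/mol holds four of five; this step lies inside that range. The reaction energy in free energy of a further step of this class is estimated by its electronic reaction energy plus 17.3 kcal/mol, the margin being 1.9 kcal/mol, that range's farthest reach from its median; what the margin covers is the correction's spread, not the error of a reaction energy. For this step the count of molecules alone leads to -33.1 kcal/mol, the calculation to -33.6 kcal/mol: a gap of 0.5 kcal/mol, inside the count's margin of 2.0 kcal/mol. The class's rule, worked likewise: -51.2 kcal/mol plus 17.3 kcal/mol gives -33.9 kcal/mol, 0.3 kcal/mol from the computed -33.6 kcal/mol, inside the class's margin of 1.9 kcal/mol; of the two the class's rule lands nearer. This step's electronic reaction energy is better taken from ωB97M-V/def2-TZVP, which on the same geometries gives -59.7 kcal/mol.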